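`O=c1o[cH:6][cH:3][cH:1][c:5]1F.COc1ccc([C:9]#[CH:2])cc1>>COc1ccc([C:9]2=[CH:2][C@H:6]3OC(=O)[C@:5]2(F)[CH:1]=[CH:3]3)cc1`

`O=c1o[cH:6][cH:3][cH:1][c:5]1F.CC(C)(C)[C:9]#[CH:2]>>CC(C)(C)[C:9]1=[CH:2][C@@H:6]2OC(=O)[C@@:5]1(F)[CH:1]=[CH:3]2`

The two reactions drawn here belong to one class: read from left to right, each is a Diels-Alder reaction of a 2-pyrone with an alkyne.

What stays the same in the 4-methoxyphenyl member and the tert-butyl member is the pyrone: a six-membered ring holding one ring oxygen and a lactone carbonyl, with fluorine on C5, right beside the carbonyl carbon. Going round from C5, the ring runs through C1 and C3 to C6, and C6 is bonded to the ring oxygen. The diene spans C5 to C6, with double bonds drawn at C5-C1 and C3-C6. The partner in each case is a terminal alkyne, C9 triple-bonded to C2, with hydrogen on C2.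

Two bonds form, C5-C9 and C6-C2, and no bond breaks. C5-C1 and C3-C6 drop to single bonds, C1-C3 rises to a double bond, and C9-C2 ends as a double bond.

The one changed group sits directly on C9, an atom that gains a bond. In the 4-methoxyphenyl member, C9 carries a benzene ring with a methoxy group at the ring position opposite C9. In the tert-butyl member, C9 carries a quaternary carbon with three methyl groups.

Each product is a bicyclic lactone with C5 and C6 as bridgeheads, joined by three bridges: the lactone unit, the C1-C3 alkene and the C9-C2 alkene. C5 keeps its fluorine and is now bonded to C9, which still carries the varied group.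

The geometries come from B3LYP-D3(BJ)/def2-SVP for both levels; every barrier below is an electronic energy in the gas phase; no lower barrier is named where the two lie within 1.0 kcal/mol; both members' barriers are counted from the separated molecules.

At B3LYP-D3(BJ)/def2-SVP the barrier is 13.7 kcal/mol for the 4-methoxyphenyl member and 16.1 kcal/mol for the tert-butyl member, a gap of 2.4 kcal/mol with the 4-methoxyphenyl member as the lower.

The 4-methoxyphenyl member's barrier stands at 17.8 kcal/mol and the tert-butyl member's at 21.2 kcal/mol at B3LYP-D3(BJ)/def2-TZVP: the 4-methoxyphenyl member has the lower barrier, by 3.4 kcal/mol.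

Between B3LYP-D3(BJ)/def2-SVP and B3LYP-D3(BJ)/def2-TZVP the two barriers move by +4.1 kcal/mol (the 4-methoxyphenyl member) and +5.1 kcal/mol (the tert-butyl member); taken as the tert-butyl member's barrier less the 4-methoxyphenyl member's, the gap is +2.4 kcal/mol at B3LYP-D3(BJ)/def2-SVP and +3.4 kcal/mol at B3LYP-D3(BJ)/def2-TZVP, a move of 1.0 kcal/mol.

For the 533 pairs counted in this class, which 315 reactions make up, the sizes of the moves have these medians: 3.7 kcal/mol for a barrier, 0.5 kcal/mol for a gap; for eight of ten gaps the move is 1.0 kcal/mol or less; where the gap is called at B3LYP-D3(BJ)/def2-SVP, in 344 pairs, the order holds at B3LYP-D3(BJ)/def2-TZVP in 296, turns in none and is too close to call in 48; the count takes in this pair too.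

With a further pair of the class in view, the estimate of the gap at B3LYP-D3(BJ)/def2-TZVP is the gap at B3LYP-D3(BJ)/def2-SVP, to within 1.0 kcal/mol in eight cases of ten; the barriers themselves move at least twice as far: 3.7 kcal/mol in the median against 0.5 kcal/mol; none of these numbers says how accurate either level is.

The gap of this pair moves by 1.0 kcal/mol, which lies within the 1.0 kcal/mol that covers eight cases of ten; the 4-methoxyphenyl member has the lower barrier at B3LYP-D3(BJ)/def2-SVP and at B3LYP-D3(BJ)/def2-TZVP alike: the order holds.

How often such an estimate holds was counted on some computed cases of the class; for further cases it may hold less often.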